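`C[N+:8](=[CH2:2])[C-:9](C#N)[CH:6]=[O:7]>>C[N:8]1[CH2:2][O:7][CH:6]=[C:9]1C#N`

`CC(C)(C)[C:6]([C-:9](C#N)[N+:8](C)=[CH2:2])=[O:7]>>CC(C)(C)[C:6]1=[C:9](C#N)[N:8](C)[CH2:2][O:7]1`

The pair shown is made of two reactions of a single class: each time, from left to right as drawn, a ring closure of an acyl azomethine ylide to a 4-oxazoline.

The hydrogen member and the tert-butyl member share one frame: a nitrogen, N8, that carries a methyl group and the methylene carbon C2; a carbon, C9, that carries a cyano group and is bonded to N8; and an acyl unit on C9, made up of C6 and O7. The left-hand side of each reaction is an open chain with two formal charges, positive on N8 and negative on C9, and with N8-C2 and C6-O7 drawn as double bonds. The right-hand side of each is a neutral five-membered ring of N8, C2, O7, C6 and C9. The new bond is C2-O7, and it closes that ring. N8-C2 drops to a single bond, C6-O7 drops to a single bond, and C9-C6 rises to a double bond. The one group that is changed stands on C6: a hydrogen atom in the hydrogen member, a tert-butyl group in the tert-butyl member. On the left-hand side it sits on the carbonyl carbon; on the right-hand side it sits on that atom as a ring carbon. On both sides it stands directly on an atom whose bonds change, next to O7, one end of the new bond.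

What is compared throughout is the electronic reaction energy at B3LYP-D3(BJ)/def2-SVP; both reaction energies are defined alike: the difference between the reactant and the product, each at its lowest located minimum, with the left-hand side subtracted; the four numbers rest on the structures optimised in the gas phase; lower means further towards the negative; at 1.0 kcal/mol or less apart, two reaction energies are too close to call.

In the gas phase the hydrogen member shows a reaction energy of -0.3 kcal/mol, the tert-butyl member one of -4.5 kcal/mol: a difference of 4.2 kcal/mol, and the tert-butyl member lies lower.

The reaction energies in a conductor-like polarizable continuum model of acetonitrile are 3.9 kcal/mol (the hydrogen member) and -0.7 kcal/mol (the tert-butyl member); the difference comes to 4.6 kcal/mol, and the lower value belongs to the tert-butyl member.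

The tert-butyl member's reaction energy less the hydrogen member's equals the energy of an exchange on paper, in which the tert-butyl member's reaction runs forwards and the hydrogen member's backwards.

As the medium changes, the hydrogen member's reaction energy shifts by +4.2 kcal/mol, the tert-butyl member's by +3.8 kcal/mol; the difference reads -4.2 kcal/mol in the gas phase and -4.6 kcal/mol in the conductor-like model of acetonitrile and so changes by 0.4 kcal/mol.

The count for this class covers 30 pairs built from 33 reactions: by size, reaction energies shift by 4.0 kcal/mol in the median and differences change by 0.6 kcal/mol; eight in ten differences change by no more than 0.7 kcal/mol; a lower member is named in the gas phase in 23 pairs; in the conductor-like model of acetonitrile that member stays lower in 21, gives way in none, and the call is too close in 2; this pair is one of the pairs counted for the class.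

Given a further pair from this class, the difference in the gas phase serves as the estimate in the conductor-like model of acetonitrile, to within 0.7 kcal/mol eight times out of ten; the lower member stays the lower in 21 of 23 pairs that can be ranked; a difference changes by 0.6 kcal/mol in the median, a reaction energy on its own shifts by 4.0 kcal/mol: at least twice as much; the counts compare one setting with the other and give no verdict on the continuum model.

For this pair the rule is off by 0.4 kcal/mol, a miss within the 0.7 kcal/mol that covers eight pairs in ten; the tert-butyl member stays the lower member, in the gas phase and in the conductor-like model of acetonitrile.

How often such an estimate holds was counted on some computed cases of the class; for further cases it may hold less often.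

With the geometries unchanged, a better level, ωB97M-V/def2-TZVP, gives gas-phase reaction energies of -7.3 kcal/mol for the hydrogen member and -10.4 kcal/mol for the tert-butyl member. In acetonitrile that makes -3.1 kcal/mol for the hydrogen member, which is downhill, not uphill.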